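`COC(=O)[C:8](C#N)=[N+:2]=[N-:3].O=[N+]([O-])[CH:7]=[CH2:6]`

On the diazo carbon C8 of `COC(=O)[C:8](C#N)=[N+:2]=[N-:3]` sit a methyl ester group and a cyano group, with N2 as its neighbour and N3 as the terminal nitrogen. In `O=[N+]([O-])[CH:7]=[CH2:6]` the nitro group and one hydrogen sit on C7, and C6 is a methylene end. The right-hand side of the step is the one molecule `COC(=O)[C@@:8]1(C#N)[N:2]=[N:3][CH2:6][C@@H:7]1[N+](=O)[O-]`. The step drawn here, read from left to right, is a 1,3-dipolar cycloaddition of a diazo compound to an alkene.

Two bonds are new on the product side: C8-C7 forms between the diazo carbon and the carbon bearing the nitro group, and N3-C6 forms between the terminal nitrogen and the methylene end. The atoms C8, N2, N3, C6 and C7 make up a five-membered ring. C8-N2 drops to a single bond, and C7-C6 drops to a single bond. The formal charges on N2 and N3 are gone, and these two neutral nitrogens are joined by a double bond. C8 now holds four different substituents: the ester group, the cyano group, N2 and C7. C7 holds the nitro group, its hydrogen, C8 and C6. Both C8 and C7 are stereocentres, each with the configuration given in the drawing.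

Both levels are run on one set of geometries, from B3LYP-D3(BJ)/def2-SVP; the energies are electronic, in the gas phase; by reaction energy is meant the difference between the separate, relaxed molecules of the two sides. This step's reaction energy reads -20.0 kcal/mol at B3LYP-D3(BJ)/def2-SVP and -14.6 kcal/mol at B3LYP-D3(BJ)/def2-TZVP; the shift is +5.4 kcal/mol. Within the class, over 719 counted steps, the median shift is +4.7 kcal/mol, with eight of ten between +3.8 kcal/mol and +6.3 kcal/mol; among those counted, this step lies inside that span. Given a further step of the class, the class's rule gives its reaction energy at B3LYP-D3(BJ)/def2-TZVP as the one at B3LYP-D3(BJ)/def2-SVP plus 4.7 kcal/mol, usually to within 1.6 kcal/mol, as far as that span reaches from the median; it is the shift's spread that the margin measures: how near either level comes to the true value is another matter. This step by the rule: -20.0 kcal/mol plus 4.7 kcal/mol comes to -15.3 kcal/mol; at B3LYP-D3(BJ)/def2-TZVP the calculation gives -14.6 kcal/mol, 0.7 kcal/mol away, inside the margin.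

How often such an estimate holds was counted on some computed cases of the class; for further cases it may hold less often.

B3LYP-D3(BJ)/def2-TZVP puts this step's reaction energy too high: on the same geometries ωB97M-V/def2-TZVP gives -25.1 kcal/mol.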